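In the reaction as drawn, `CC(C)[C@@H]1[C@@H](C)[C@H:1]2[C:8](=O)[O:5][C@@H:9]1[CH:4]=[CH:7]2>>O=[C:8]=[O:5].CC(C)[C@@H]1[C@@H](C)[CH:1]=[CH:7][CH:4]=[CH:9]1`, C1 carries the carbonyl carbon C8 and C9 carries the ring oxygen O5. These two atoms, C8 and O5, form the bridge that links C1 to C9. The ring neighbour of C1 bears the methyl group, and the ring neighbour of C9 bears the isopropyl group. C1 is also bonded to C7, C9 to C4, and C7-C4 is drawn as a double bond. Two bonds break, C1-C8 and C9-O5, and the bridge leaves as carbon dioxide, `O=C=O`. C7-C4 drops to a single bond, while C1-C7, C4-C9 and C8-O5 each rise to a double bond. The methyl and isopropyl groups stay on their ring carbons in the diene `CC(C)[C@H]1C=CC=C[C@@H]1C`.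

As drawn, from left to right, this step is a retro-Diels-Alder loss of carbon dioxide from the bicyclic adduct of a 2-pyrone and an alkene.

From the structures one would expect a single transition state and one unbroken descent to the products. The forecaster reasoned that C9-O5 would be the weaker and more polar bond and would lengthen first. It thought that the growing carbonyl character at C8 would assist that cleavage. The forecaster judged C1-C8 to be the stronger bond and expected it to lag behind until C8 had begun to straighten. The forecaster expected the transition state near the middle of the path, neither very early nor very late. The forecaster also guessed a figure for the barrier.

On the bookkeeping, energies are given in electronic energy at B3LYP-D3(BJ)/def2-SVP in the gas phase, unless something else is named, and a barrier is counted from the minimum at the reactant end of the path. The charges are IAO charges and the bond orders are of Wiberg's kind, in the IAO basis. The bond to watch at the oxygen end is C9-O5, and at the carbon end it is C1-C8. Partway up, look at both: at 23% of the stretch of the path in which the bonds change the electronic energy at B3LYP-D3(BJ)/def2-SVP in the gas phase is 21.4 kcal/mol above the minimum at the reactant end of the path, with C1-C8 at 1.56 Å (bond order 0.88), C9-O5 at 1.90 Å (0.63).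

Where does the transition state lie? The transition state comes at 52% of the stretch of the path in which the bonds change. The blind forecast that the transition state would be central holds: judged by how far the bond changes have come at the transition state, 54% on average (under 40% early, over 60% late), the transition state is central; the per cent of the stretch says where it lies on the way, which is another measure.

Do the two bonds change together or one after the other? C9-O5 is half changed at 38% of the stretch of the path in which the bonds change, and C1-C8 is half changed at 60% of that stretch. At the transition state, C1-C8 is less advanced than C9-O5. On the sequence, the blind forecast that C9-O5 would change before C1-C8 along the path holds: along the path C1-C8 lags behind C9-O5.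

How high is the climb? The calculation also offers a barrier of 37.5 kcal/mol in electronic energy above the minimum at the reactant end of the path at ωB97M-V/def2-TZVP//B3LYP-D3(BJ)/def2-SVP in the gas phase. The path's own barrier comes out as a barrier of 30.7 kcal/mol in electronic energy above the minimum at the reactant end of the path at B3LYP-D3(BJ)/def2-SVP in the gas phase. The blind forecast of 32.0 kcal/mol for the barrier in electronic energy above the minimum at the reactant end of the path at B3LYP-D3(BJ)/def2-SVP in the gas phase lies 1.3 kcal/mol over the calculated value and counts as a hit. As for the shape of the path, the blind forecast that the path would run in one stage holds: the path runs in one stage.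

Now C1-C8 and C9-O5 once again: at 76% of the stretch of the path in which the bonds change the electronic energy at B3LYP-D3(BJ)/def2-SVP in the gas phase is 23.0 kcal/mol above the minimum at the reactant end of the path, with C1-C8 at 2.08 Å (bond order 0.25), C9-O5 at 2.38 Å (0.07). At 76% of that stretch the path is not yet at its end: the energy there lies 29.6 kcal/mol above the minimum at the product end of the path. The calculation gives a -6.6 kcal/mol reaction energy in electronic energy between the minima at the two ends of the path at B3LYP-D3(BJ)/def2-SVP in the gas phase.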